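Which bonds change in the step `CC(=O)OC[C:3]1=[CH:7][C@@H:6](C)[N:2]=[N:1][CH2:4]1>>CC(=O)OC[C:3](/[CH:7]=[CH:6]/C)=[CH2:4].[N:2]#[N:1]`, and which groups stand at its reacting atoms? In the reactant `CC(=O)OC[C:3]1=[CH:7][C@@H:6](C)[N:2]=[N:1][CH2:4]1`, C6 is a stereocentre that carries a methyl group and one hydrogen, and C4 is a methylene carbon with two hydrogens. C3, the ring neighbour of C4, carries the acetoxymethyl group, and C7, the ring neighbour of C6, carries one hydrogen. As drawn, from left to right, this step is a retro-Diels-Alder loss of dinitrogen from a 3,6-dihydropyridazine to a diene. The reactant has a six-membered ring of C3, C7, C6, N2, N1 and C4, with one double bond between C3 and C7 and another between N1 and N2. Two bonds break: C6-N2 and C4-N1. N1-N2 rises to a triple bond in the dinitrogen `N#N`. C7-C3 drops to a single bond, while C6-C7 and C3-C4 each rise to a double bond. The stereocentre at C6 is gone in the diene `[CH2:4]=[C:3](/[CH:7]=[CH:6]/C)COC(C)=O`, where the methyl group and C3 stand trans across C6-C7. The structures are the gas-phase ones throughout, and a solvent model is laid on them in single-point calculations; each barrier stands above the reactant at its lowest located minimum; all barriers rest on electronic energies from B3LYP-D3(BJ)/def2-SVP. This step has a barrier of 10.7 kcal/mol in a conductor-like polarizable continuum model of acetonitrile and one of 11.2 kcal/mol in the SMD (solvation model based on density) continuum model of acetonitrile; the shift with the change of model is +0.5 kcal/mol. Among the steps counted for the class, 345 in all, the shifts centre on a median of +0.7 kcal/mol, with eight of ten inside +0.5 kcal/mol to +0.9 kcal/mol; this step belongs to those counted and lies at the lower edge of that span. With a further step of the class in view, add 0.7 kcal/mol to its barrier in the conductor-like model of acetonitrile to estimate the one in the SMD model of acetonitrile; that estimate has a margin of 0.2 kcal/mol (so far does the span reach from its median); the margin tells how well the one model's barrier can stand in for the other's, nothing on either model's accuracy. On the present step 10.7 kcal/mol plus 0.7 kcal/mol comes out at 11.4 kcal/mol; the barrier computed in the SMD model of acetonitrile is 11.2 kcal/mol, a distance of 0.2 kcal/mol, inside the margin; had nothing been added, 0.5 kcal/mol would lie between the two.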